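The groups at the reacting atoms can be read straight from the drawing: `C[C:1](=[O:2])[CH:8]=[C:3]=[O:6].C/[N:9]=[CH:5]/c1ccccc1>>C[C:1]1=[CH:8][C:3](=[O:6])[N:9](C)[C@@H:5](c2ccccc2)[O:2]1`. As drawn, from left to right, this step is a [4+2] cycloaddition of an alpha-oxoketene with an imine to a 2,3-dihydro-1,3-oxazin-4-one. The left side holds two molecules. The first, `C[C:1](=[O:2])[CH:8]=[C:3]=[O:6]`, is a ketene with a ketone group on C8: C3 is the central carbon of the ketene unit, and O2 is the oxygen of the ketone group, whose carbon is C1. The second, `C/[N:9]=[CH:5]/c1ccccc1`, is an imine with N9 double-bonded to C5. A methyl group sits on C1 and another on N9, and a phenyl group sits on C5. In the imine as drawn, that phenyl group and the methyl group on N9 stand on opposite sides of the double bond. The right side holds one molecule, `C[C:1]1=[CH:8][C:3](=[O:6])[N:9](C)[C@@H:5](c2ccccc2)[O:2]1`, with a new ring of six atoms. Two bonds are new on this side: O2-C5 forms between the ketone oxygen and the imine carbon, and C3-N9 forms between the ketene carbon and the imine nitrogen. Every connection of the left side survives, and the remaining change lies in the drawn double bonds. C5-N9 drops to a single bond, and O2-C1 drops to a single bond. C8-C3 drops to a single bond, and C1-C8 rises to a double bond. In the product, C3 bears O6 and N9 as an amide group, and C5 is a stereocentre drawn as a single configuration. For both reaction energies the reactant side's energy is taken off the product side's: a difference between the separate, relaxed molecules of the two sides; in this class two molecules become one; everything here is at B3LYP-D3(BJ)/def2-SVP in the gas phase, the geometries and harmonic frequencies too; free energies are for ideal gases at 298.15 K, each species at 1 atm. A correction of +19.6 kcal/mol leads from this step's reaction energy of -38.2 kcal/mol in electronic energy to -18.6 kcal/mol in free energy. +15.5 kcal/mol is the entropy term by itself: two freely moving molecules have become one, which trades translation and rotation for vibration; the rest of the correction, +4.1 kcal/mol, is zero-point energy and thermal enthalpy. Over 22,021 computed steps of every class in which two molecules become one (up to 28 non-hydrogen atoms), the corrections have their median at +18.1 kcal/mol; +16.1 kcal/mol to +19.7 kcal/mol holds four in five; for a similar step of a class not counted here: add 18.1 kcal/mol to its electronic reaction energy; margin 2.0 kcal/mol. That count is mostly of cycloadditions, though, and a whole class of any kind can lie outside its margin, often at about 15 kcal/mol. Narrowed to this class (40 counted steps) the median correction is +20.2 kcal/mol and four in five fall between +19.5 kcal/mol and +21.1 kcal/mol; this step lies inside that range. For a further step of the class: add 20.2 kcal/mol to its electronic reaction energy to obtain the one in free energy; margin 0.9 kcal/mol, as far as that range reaches from the median; neither margin says how accurate a reaction energy is at this level: each measures the spread of the correction. The coarser rule, worked on this step, gives -20.1 kcal/mol where the calculation has -18.6 kcal/mol: 1.5 kcal/mol apart, inside the coarser rule's margin of 2.0 kcal/mol. With the class known, -38.2 kcal/mol plus 20.2 kcal/mol comes to -18.0 kcal/mol, which leaves 0.6 kcal/mol to the computed -18.6 kcal/mol, inside the class's margin of 0.9 kcal/mol; of the two the class's rule lands nearer.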